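The two molecules are `O[CH:9]=[CH2:8]` and `N/[CH:7]=[CH:6]/O`. In the first, C9 bears a hydroxyl group and the hydrogen H9, and its neighbour C8 is a methylene end from which H8 departs. In the second, C7 bears an amino group and C6 a hydroxyl group, and the two carbons are joined by a double bond.

What has to happen can be read from the products `O[C:9]#[CH:8]` and `N[CH2:7][CH2:6]O`. C9-H9 breaks and C8-H8 breaks. C6-H9 forms and C7-H8 forms. Two hydrogens pass from one molecule to the other, and the reacting atoms C9, H9, C6, C7, H8 and C8 close a ring of six atoms at the transition state.

How would this run, judged from the structures alone? The forecaster reasoned that H9 would move like a proton to C6 and that H8 would move like a hydride to C7. It reasoned that the amino group should support positive charge at C7, so C6-H9 was expected to change before C8-H8. The forecaster pictured a charge-separated stretch behind the saddle point, and it concluded that the path would run in two stages through one transition state. The forecaster judged the hydroxy alkyne to be an uncomfortable product, so the transition state should lie late. The forecaster argued that two carbon-hydrogen bonds would have to stretch at once, so the barrier should be large.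

Two conventions are needed to follow the path. For the energies, unless something else is named, an energy here is an electronic energy at B3LYP-D3(BJ)/def2-SVP in the gas phase, and a barrier is counted from the complex of the two partners. For the bonds, the bond orders are of Wiberg's kind, in the IAO basis.

Where do the four bonds to hydrogen stand at the reactant end of the stretch? In the calculation, at 3% of the stretch of the path in which the bonds change the electronic energy at B3LYP-D3(BJ)/def2-SVP in the gas phase is 27.3 kcal/mol above the complex of the two partners, with C6-H9 at 1.74 Å (bond order 0.06), C7-H8 at 1.96 Å (0.04), C9-H9 at 1.10 Å (0.86), C8-H8 at 1.09 Å (0.90).

How does the middle of the stretch look, where both hydrogens sit between their carbons? There, at 50% of that stretch the energy is 70.8 kcal/mol, with C6-H9 at 1.49 Å (bond order 0.31), C7-H8 at 1.30 Å (0.54), C9-H9 at 1.22 Å (0.60), C8-H8 at 1.52 Å (0.39).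

Where along this stretch is the top? By the computed path, the transition state lies at 57% of the stretch of the path in which the bonds change. On its position, the blind forecast that the transition state would be late does not hold: judged by how far the bond changes have come, the transition state is central.

How far has each hydrogen come at the top? At the transition state, C8-H8 and C7-H8 are about equally far along, and C9-H9 and C6-H9 are about equally far along at the transition state. Between the two hydrogens, at the transition state, C6-H9 is less advanced than C7-H8.

Does that amount to a sequence along the path? The blind forecast that C6-H9 would change before C8-H8 along the path is one that the numbers lean against: they put C8-H8 ahead, though not by enough on every measure for a firm call. As to the number of stages, the forecast that the path would run in two stages does not hold: along the path the bonds change in one stage.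

What remains to look at is the product end, with both hydrogens on their new carbons. Here at 98% of the stretch of the path in which the bonds change the electronic energy at B3LYP-D3(BJ)/def2-SVP in the gas phase is 51.8 kcal/mol above the complex of the two partners, with C6-H9 at 1.11 Å (bond order 0.88), C7-H8 at 1.10 Å (0.90), C9-H9 at 1.83 Å (0.06), C8-H8 at 1.94 Å (0.05).

How high is the top itself? The saddle point stands for a 72.5 kcal/mol barrier in electronic energy above the complex of the two partners at B3LYP-D3(BJ)/def2-SVP in the gas phase. A single-point energy on the same geometries yields a 77.3 kcal/mol barrier in electronic energy above the complex of the two partners at ωB97M-V/def2-TZVP//B3LYP-D3(BJ)/def2-SVP in the gas phase. Regarding the height, the blind forecast of 46.0 kcal/mol for the barrier in electronic energy above the complex of the two partners at B3LYP-D3(BJ)/def2-SVP in the gas phase was 26.5 kcal/mol too low.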